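How high is the climb in this one step: `CS[C:9](=[S:1])[O:4][c:2]1ccc(C)cc1>>CS[C:9]([S:1][c:2]1ccc(C)cc1)=[O:4]`?

The step drawn here, read from left to right, is a 1,3 shift of an aryl group from oxygen to sulfur in O-aryl thiono compounds.

Start with the drawing. In the reactant, C9 carries a methylthio group, a double bond to S1 and a single bond to O4. O4 links C9 to C2, a carbon of the ring, and a methyl group stands on the ring opposite C2. In the product, S1 holds C2. So the C2-S1 bond forms and C2-O4 breaks. Around C9, O4-C9 rises to a double bond and C9-S1 drops to a single bond.

What does the structure look like when C2 is caught between O4 and S1? The optimised structure has C2-S1 at 2.33 Å and C2-O4 at 1.88 Å at the transition state. The yardsticks are C2-O4 at 1.40 Å at the reactant end of the path and C2-S1 at 1.78 Å at the product end of the path.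

Here bond orders are Wiberg bond orders in the IAO basis and charges are IAO charges, at B3LYP-D3(BJ)/def2-SVP. How far has each bond come at that point? C2-S1 has made 50% of its change in bond order at the transition state, and C2-O4 has made 56% of its change in bond order. Around C9, the calculation has a bond order of 1.43 for O4-C9 and a bond order of 1.33 for C9-S1. Where on the path does this structure lie? This is a central transition state, and along the path the bonds change in one stage.

Where does the charge go as the ring carbon crosses over? O4 carries a charge of -0.29 e on O4 at the reactant end of the path and then a charge of -0.38 e on O4 at the transition state. S1 carries a charge of -0.15 e on S1 at the reactant end of the path and then a charge of -0.06 e on S1 at the transition state.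

That leaves the price of the move. For the energies, the setting, unless another is named: electronic energy, ωB97M-V/def2-TZVP//B3LYP-D3(BJ)/def2-SVP, the gas phase, with a barrier measured from the minimum at the reactant end of the path. The climb comes out as a barrier of 42.6 kcal/mol at ωB97M-V/def2-TZVP//B3LYP-D3(BJ)/def2-SVP in the gas phase, in electronic energy, above the minimum at the reactant end of the path. The path closes with a -15.0 kcal/mol reaction energy at ωB97M-V/def2-TZVP//B3LYP-D3(BJ)/def2-SVP in the gas phase, in electronic energy, between the minima at the two ends of the path.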